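Notes to self on one step: `c1ccc(C[n:8]2[n:6][n:9][c:3](-c3ccccc3)[n:2]2)cc1>>c1ccc(C[N-:8][N+:2]#[C:3]c2ccccc2)cc1.[N:6]#[N:9]`. On the left, a benzyl group sits on N8, joined through its methylene carbon, and a phenyl group sits on C3, joined directly through a ring carbon. The step drawn here, read from left to right, is a loss of dinitrogen from a 2,5-disubstituted tetrazole to a nitrile imine.

The ring has five atoms, four nitrogens and one carbon. Going round it: N8, N6, N9, C3, N2, and back to N8. The benzyl and phenyl groups are its only substituents. N2, N6 and N9 carry nothing beyond their ring neighbours, and no hydrogen sits on any ring atom. The neighbouring pair N6 and N9 is tied to the rest of the ring by one bond at each end: N6 to N8, N9 to C3.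

Those are the two bonds that change by breaking. N8-N6 breaks. C3-N9 breaks. Nothing new forms between atoms that were apart in the reactant, and one molecule gives two.

The pair N6 and N9 comes off as dinitrogen, with N6-N9 drawn as a triple bond. The other product is an open chain, in which N2 remains bonded to N8 and C3-N2 is drawn as a triple bond. N2 bears a formal positive charge, and N8 bears a formal negative charge along with its benzyl group. C3 keeps its phenyl group.

The geometries come from B3LYP-D3(BJ)/def2-SVP; the barriers, electronic energies in the gas phase, count from the reactant at its lowest located minimum. -3.8 kcal/mol: by so much this step's barrier moves from B3LYP-D3(BJ)/def2-SVP, 42.9 kcal/mol, to B3LYP-D3(BJ)/def2-TZVP, 39.1 kcal/mol. For that change the class's median is -3.5 kcal/mol over 125 steps computed alike; eight of ten lie between -3.8 kcal/mol and -3.2 kcal/mol; this step lies at the lower edge of that span. For a next step of this class computed alike: add the class's median to the barrier at B3LYP-D3(BJ)/def2-SVP and allow for 0.3 kcal/mol: so near the sum came to the barrier at B3LYP-D3(BJ)/def2-TZVP in eight of ten or more of these steps. For this step the sum is 39.4 kcal/mol and the barrier at B3LYP-D3(BJ)/def2-TZVP 39.1 kcal/mol: 0.3 kcal/mol apart, within the allowance.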